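The bonds to be made and broken are read from the labels of `O=C(c1ccc([N+](=O)[O-])cc1)[C@H]1C[C@H:3]2[CH:6]=[N:9][C@@H:2]1[N:1]=[N:4]2>>O=C(c1ccc([N+](=O)[O-])cc1)[C@H]1C[CH:3]=[CH:6][N:9]=[CH:2]1.[N:4]#[N:1]`: C3-N4 and N1-C2 break, and every other change lies in bonds already present. As drawn, from left to right, this step is a retro-Diels-Alder loss of dinitrogen from the bicyclic adduct of an azine and an alkene.

The reactant is a bicycle whose two bridgehead carbons, C2 and C3, are joined by three bridges of two atoms each. One bridge is the pair N1 and N4, linked by a nitrogen-nitrogen double bond, with N1 on C2 and N4 on C3. A second is the pair C6 and N9, linked by a carbon-nitrogen double bond, with C6 on C3 and N9 on C2. The third is a saturated pair of unlabelled ring carbons: a methylene group on C3 and a methine carbon on C2. Any two bridges close a six-membered ring with the bridgeheads.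

The one substituent stands on that methine carbon: a ketone whose carbonyl carbon carries a benzene ring with a nitro group para to it. This group sits next to C2 and on no reacting atom. C2, C3 and C6 each carry one hydrogen, and N1, N4 and N9 carry none. The methylene group is the neighbour of C3 outside the reacting atoms.

Breaking the two bonds leaves two fragments. N1 and N4 depart as dinitrogen, in which N4-N1 has become a triple bond. The remainder is one six-membered ring made up of C2, N9, C6, C3, the methylene carbon and the methine carbon. In that ring C3-C6 rises to a double bond, C2-N9 rises to a double bond, and N9-C6 drops to a single bond. The carbon-nitrogen double bond has moved: it lies between N9 and C6 in the reactant and between C2 and N9 in the product. Read along the ring, C2, N9, C6 and C3 are joined by a double, a single and a double bond. The bridgeheads C2 and C3 have each lost a nitrogen neighbour. The ketone and the methylene group stay on their ring carbons, and the benzene ring and nitro group carry no drawn change. The drawings fix the two ends of the step; the path between them is a matter for the calculation.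

Counted from the minimum at the reactant end of the path, the energies are electronic, at B3LYP-D3(BJ)/def2-SVP in the gas phase; how far a bond has come is measured by the share made of its change in Wiberg bond order from end to end of the path. The barrier comes to 7.8 kcal/mol, the reaction energy to -31.6 kcal/mol. The saddle point has C3-N4 at 1.85 Å (bond order 0.56) and N1-C2 at 1.80 Å (bond order 0.58). The 376 steps of its class, computed alike, have a median of 39% for how far the two breaking bonds have come at the saddle point, and eight of ten lie between 36% and 42%; here it is 39% on the mean: this step lies inside that span. Of these steps the half with a reaction energy of -35.3 kcal/mol or under has its saddle points at a median of 38%, the other half at 39%: within a point of each other: in this class the two halves do not part; this step is of the less downhill half. Three classes, computed alike and ordered by their median reaction energies, each with that median and, behind it, the median of how far the bonds have come at its saddle points: this step's class, 376 steps: -35.3 kcal/mol, 39%; a [2+2] cycloaddition of two ketenes to a cyclobutane-1,3-dione, 37 steps: -27.5 kcal/mol, 39%; a Nazarov cyclisation, 147 steps: -5.0 kcal/mol, 41%. Within 3 points of the median of this step's class: there lie eight of ten or more of its steps, and so much a next step of the class has to allow for.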